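Start with what you can read off the drawing, `CC(=O)/[CH:6]=[CH:5]/[CH2:7][SiH:1](C)C>>CC(=O)[C@@H:6]([CH:5]=[CH2:7])[SiH:1](C)C`. On the left, Si1 carries a hydrogen and two methyl groups and is bonded to the methylene carbon C7. C7 is joined to C5, C5 is double-bonded to C6, and C6 carries an acetyl group. On the right, Si1 is bonded to C6, which now holds the acetyl group, a hydrogen and a vinyl group made of C5 and C7. Which bonds change? Si1-C6 forms and Si1-C7 breaks, C7-C5 rises to a double bond, and C5-C6 drops to a single bond. As drawn, from left to right, this step is a 1,3-silyl shift of an allylsilane.

What is still open? How high is the saddle point between these two structures, and how far does the barrier differ from one level of theory to another? What do the two ends of the step give at each level?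

The saddle point and the minima on both sides were optimised at B3LYP-D3(BJ)/def2-SVP, and at the saddle point the acetyl carbonyl group is s-cis to the reacting C5-C6 double bond. Every other level you will meet is a single point on those geometries. For all that comes, energies are given in electronic energy at B3LYP-D3(BJ)/def2-SVP in the gas phase, unless something else is named, and a barrier is counted from the reactant at its lowest located minimum.

Your reference for this step is a 42.9 kcal/mol barrier in electronic energy above the reactant at its lowest located minimum at B3LYP-D3(BJ)/def2-SVP in the gas phase. The first single point on the same saddle point yields a 45.1 kcal/mol barrier in electronic energy above the reactant at its lowest located minimum at B3LYP/6-31G(d)//B3LYP-D3(BJ)/def2-SVP in the gas phase. Next in line for this step stands a 41.3 kcal/mol barrier in electronic energy above the reactant at its lowest located minimum at PBE0-D3(BJ)/def2-SVP//B3LYP-D3(BJ)/def2-SVP in the gas phase. The calculation then brings a 40.5 kcal/mol barrier in electronic energy above the reactant at its lowest located minimum at M06-2X/def2-TZVP//B3LYP-D3(BJ)/def2-SVP in the gas phase. The final single point yields a 43.8 kcal/mol barrier in electronic energy above the reactant at its lowest located minimum at ωB97X-D/def2-TZVP//B3LYP-D3(BJ)/def2-SVP in the gas phase.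

Now turn to the two ends of the step. Your reference here is a reaction energy of 2.7 kcal/mol in electronic energy between the separate, relaxed molecules of the two sides at B3LYP-D3(BJ)/def2-SVP in the gas phase. Taking the levels in the same order, you meet a reaction energy of 5.2 kcal/mol in electronic energy between the separate, relaxed molecules of the two sides at B3LYP/6-31G(d)//B3LYP-D3(BJ)/def2-SVP in the gas phase. The next entry for these two molecules is a reaction energy of 2.7 kcal/mol in electronic energy between the separate, relaxed molecules of the two sides at PBE0-D3(BJ)/def2-SVP//B3LYP-D3(BJ)/def2-SVP in the gas phase. After that comes a reaction energy of 1.4 kcal/mol in electronic energy between the separate, relaxed molecules of the two sides at M06-2X/def2-TZVP//B3LYP-D3(BJ)/def2-SVP in the gas phase. The last of them is a reaction energy of 2.4 kcal/mol in electronic energy between the separate, relaxed molecules of the two sides at ωB97X-D/def2-TZVP//B3LYP-D3(BJ)/def2-SVP in the gas phase.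

How large is each shift of the barrier against the level of the geometry? Keep the same order for this saddle point. To begin with, going from B3LYP-D3(BJ)/def2-SVP to B3LYP/6-31G(d)//B3LYP-D3(BJ)/def2-SVP, in electronic energy in the gas phase, raises the barrier, counted from the reactant at its lowest located minimum, by 2.2 kcal/mol. Next, going from B3LYP-D3(BJ)/def2-SVP to PBE0-D3(BJ)/def2-SVP//B3LYP-D3(BJ)/def2-SVP, in electronic energy in the gas phase, lowers the barrier, counted from the reactant at its lowest located minimum, by 1.6 kcal/mol. Then, going from B3LYP-D3(BJ)/def2-SVP to M06-2X/def2-TZVP//B3LYP-D3(BJ)/def2-SVP, in electronic energy in the gas phase, lowers the barrier, counted from the reactant at its lowest located minimum, by 2.4 kcal/mol. Finally, going from B3LYP-D3(BJ)/def2-SVP to ωB97X-D/def2-TZVP//B3LYP-D3(BJ)/def2-SVP, in electronic energy in the gas phase, moves the barrier, counted from the reactant at its lowest located minimum, by 0.8 kcal/mol, which counts as about the same.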